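`O=C(C(F)(F)F)[C@:4]1(C(F)(F)F)[CH2:5][C:7](=O)[O:8]1`

Start with the substituents: C4 bears a trifluoromethyl group and a trifluoroacetyl group on top of its two ring bonds, while its ring neighbour C5 is a methylene carrying two hydrogens. C7 is the ring's carbonyl carbon, with an oxygen outside the ring, and O8 is the ring oxygen. The step as drawn runs `O=C(C(F)(F)F)[C@:4]1(C(F)(F)F)[CH2:5][C:7](=O)[O:8]1>>O=[C:7]=[CH2:5].O=C(C(F)(F)F)[C:4](C(F)(F)F)=[O:8]`. The step drawn here, read from left to right, is a [2+2] cycloreversion of a beta-lactone to a ketene and a carbonyl compound.

On the left stands one molecule, the beta-lactone `O=[C:7]1[CH2:5][C@:4](C(=O)C(F)(F)F)(C(F)(F)F)[O:8]1`: C4, C5, C7 and O8 make up a four-membered ring, and C4 is a stereocentre, drawn with a defined configuration. On the right stand two molecules. One is ketene, `[CH2:5]=[C:7]=O`, with C5 as its methylene end and C7 as the central carbon, doubly bonded to C5 and to its oxygen. The other is `O=C([C:4](=[O:8])C(F)(F)F)C(F)(F)F`, a diketone: two carbonyl carbons joined to each other, each carrying a trifluoromethyl group. C4 is one of those carbonyl carbons, with O8 as its oxygen, and the stereocentre is gone. The ring opens at two opposite sides: C5-C4 breaks and O8-C7 breaks. C5-C7 rises to a double bond, and C4-O8 rises to a double bond. No two atoms that stood apart in the ring become bonded on the product side: the new bonds are second bonds between atoms that were already neighbours.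

Only the level of the energy changes: the geometries are those of B3LYP-D3(BJ)/def2-SVP; a reaction energy is the difference between the separate, relaxed molecules of the two sides; the energies are electronic, in the gas phase. This step's reaction energy reads 37.5 kcal/mol at B3LYP-D3(BJ)/def2-SVP and 29.9 kcal/mol at B3LYP-D3(BJ)/def2-TZVP, a shift of -7.6 kcal/mol. Over 167 counted steps of this class, the same change of level shifts the reaction energy by -5.9 kcal/mol in the median, by -7.3 kcal/mol to -5.4 kcal/mol in eight of ten; this step is among those counted and lies under that span. Given a further step of the class, its reaction energy at B3LYP-D3(BJ)/def2-SVP less 5.9 kcal/mol stands for the one at B3LYP-D3(BJ)/def2-TZVP, with a margin of 1.4 kcal/mol, that span's farthest reach from its median; what the margin covers is the shift's spread among the counted steps, not the error of either level. Worked on this step, 37.5 kcal/mol less 5.9 kcal/mol makes 31.6 kcal/mol; at B3LYP-D3(BJ)/def2-TZVP the calculation gives 29.9 kcal/mol; the difference, 1.7 kcal/mol, is outside the margin. With the geometries unchanged, a better level, ωB97M-V/def2-TZVP, gives this step a reaction energy of +37.3 kcal/mol.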